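`O=[C:3]([NH2:6])[N:1]1C[CH2:9]1`

Six atoms make up the ring in which the bonds change at the saddle point: H9, C9, N1, C3, N6 and H6. The starting material is `NC(=O)N1CC1`, with labels `O=[C:3]([NH2:6])[N:1]1C[CH2:9]1`. Its three-membered ring holds N1 and C9, and N1 carries the carbonyl carbon C3. C3 in turn carries the amino nitrogen N6. One hydrogen on C9 is H9, one hydrogen on N6 is H6.

Going round that ring of six, three bonds are given up. C9-H9 breaks, C3-N1 breaks, and N6-H6 breaks. The two freed hydrogens meet, and H6-H9 forms. What remains falls into two further fragments. In the one that keeps the small ring, N1-C9 rises to a double bond. In the other, N6-C3 rises to a double bond. The products are `[H][H]`, `N=C=O` and `C1=NC1`. One molecule has become three in the same step.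

For a chemist who reads such a result, the questions are plain. How high is the climb to that saddle point? How much does the answer move when the same structures are given to another functional with another basis set? What does the whole step cost from end to end?

A word on conventions comes before any energy: barriers are counted from the minimum at the reactant end of the path; unless something else is named they are given in electronic energy, in the gas phase, at B3LYP-D3(BJ)/def2-SVP. The saddle point and the minima on both sides were found there, and the calculation gives a barrier of 93.0 kcal/mol in electronic energy above the minimum at the reactant end of the path at B3LYP-D3(BJ)/def2-SVP in the gas phase. From end to end it gives a reaction energy of 64.3 kcal/mol in electronic energy between the minima at the two ends of the path at B3LYP-D3(BJ)/def2-SVP in the gas phase.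

Now the other two functionals, one by one, each as a single point on those structures. With the Minnesota functional the calculation gives a barrier of 99.7 kcal/mol in electronic energy above the minimum at the reactant end of the path at M06-2X/def2-TZVP//B3LYP-D3(BJ)/def2-SVP in the gas phase. Against the starting value, going from B3LYP-D3(BJ)/def2-SVP to M06-2X/def2-TZVP//B3LYP-D3(BJ)/def2-SVP, in electronic energy in the gas phase, raises the barrier, counted from the minimum at the reactant end of the path, by 6.7 kcal/mol. For the step as a whole the same treatment gives a reaction energy of 62.7 kcal/mol in electronic energy between the minima at the two ends of the path at M06-2X/def2-TZVP//B3LYP-D3(BJ)/def2-SVP in the gas phase.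

Next comes the range-separated functional, for which the calculation gives a barrier of 99.7 kcal/mol in electronic energy above the minimum at the reactant end of the path at ωB97M-V/def2-TZVP//B3LYP-D3(BJ)/def2-SVP in the gas phase. Here too, going from B3LYP-D3(BJ)/def2-SVP to ωB97M-V/def2-TZVP//B3LYP-D3(BJ)/def2-SVP, in electronic energy in the gas phase, raises the barrier, counted from the minimum at the reactant end of the path, by 6.7 kcal/mol. For the step as a whole the calculation gives a reaction energy of 62.7 kcal/mol in electronic energy between the minima at the two ends of the path at ωB97M-V/def2-TZVP//B3LYP-D3(BJ)/def2-SVP in the gas phase.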